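`CC(C)(C)CC[S@@H+:8][Si-:6](C)C>>CC(C)(C)CC[S:8][SiH:6](C)C`

`C[Si-:6](C)[S@@H+:8]CCc1cc(F)cc(F)c1>>C[SiH:6](C)[S:8]CCc1cc(F)cc(F)c1`

As drawn, from left to right, either reaction is a shift of a hydrogen from sulfur to silicon in the Lewis adduct of a silylene with a single thiol molecule, the second half of the insertion into the S-H bond, computed in the gas phase.

The two structures differ at one place: the group at the end of the carbon chain on sulfur, a tert-butyl group in the tert-butyl member and a 3,5-difluorophenyl group in the 3,5-difluorophenyl member. Everything else in the drawings is shared. Each reactant has a silicon atom, Si6, bonded to two methyl groups and to S8, and Si6 carries a formal negative charge. S8 carries a formal positive charge and has three bonds, to Si6, to H8 and to the chain. That chain is two methylene units long, and the changed group stands on its outer end. The group sits neither on a reacting atom nor next to one: both methylene units lie between it and S8. In both reactions the bond S8-H8 breaks and the bond Si6-H8 forms, and H8 passes from sulfur to silicon. The bond Si6-S8 is drawn as a single bond on both sides. Each product is neutral as drawn: S8 has two bonds, to Si6 and to the chain, and Si6 has four, to the two methyl groups, S8 and the former H8.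

Both levels use one set of geometries, optimised at B3LYP-D3(BJ)/def2-SVP; a barrier means, for both members, the height above the reactant at its lowest located minimum; no lower barrier is named where the two lie within 1.0 kcal/mol; the barriers are given in electronic energy, in the gas phase. At B3LYP-D3(BJ)/def2-SVP the barrier is 10.8 kcal/mol for the tert-butyl member and 8.4 kcal/mol for the 3,5-difluorophenyl member: the two lie 2.4 kcal/mol apart, and the 3,5-difluorophenyl member has the lower barrier. The tert-butyl member comes to a barrier of 14.1 kcal/mol at ωB97M-V/def2-TZVP, the 3,5-difluorophenyl member to one of 13.6 kcal/mol, a gap of 0.5 kcal/mol: too close to call. Between B3LYP-D3(BJ)/def2-SVP and ωB97M-V/def2-TZVP the two barriers move by +3.3 kcal/mol (the tert-butyl member) and +5.2 kcal/mol (the 3,5-difluorophenyl member); the gap between the two, counted as the 3,5-difluorophenyl member's barrier less the tert-butyl member's, changes from -2.4 kcal/mol to -0.5 kcal/mol, by 1.9 kcal/mol. Over 123 counted pairs, made of 117 reactions of this class, a barrier's move has a median size of 3.8 kcal/mol, a gap's move one of 0.5 kcal/mol, and eight of ten gaps move by no more than 0.9 kcal/mol; of the 50 pairs with a called gap at B3LYP-D3(BJ)/def2-SVP the order is the same at ωB97M-V/def2-TZVP for 42, the other way round for none and too close to call for 8; the class's count takes in this pair too. As for a further pair of this class, the gap at ωB97M-V/def2-TZVP is usually found within 0.9 kcal/mol of the gap at B3LYP-D3(BJ)/def2-SVP; the barriers themselves move at least twice as far: 3.8 kcal/mol in the median against 0.5 kcal/mol; what is counted is what the change of level does to a pair's gap, not the error of either level. The gap of this pair moves by 1.9 kcal/mol, which lies beyond the 0.9 kcal/mol that covers eight cases of ten; the order of the two is called at B3LYP-D3(BJ)/def2-SVP and too close to call at ωB97M-V/def2-TZVP.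

How often such an estimate holds was counted on some computed cases of the class; for further cases it may hold less often.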